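`Fc1ccccc1[C:8]1=[C:9](C(F)(F)F)[C@@H:2]2CC[C@H:3]1[C:5]2=[O:4]`

The bonds that have to break are C3-C5 and C2-C5, and the step as drawn is `Fc1ccccc1[C:8]1=[C:9](C(F)(F)F)[C@@H:2]2CC[C@H:3]1[C:5]2=[O:4]>>[O+:4]#[C-:5].Fc1ccccc1[C:8]1=[CH:3]CC[CH:2]=[C:9]1C(F)(F)F`. The step drawn here, read from left to right, is a cheletropic loss of carbon monoxide from a cyclic ketone to a diene.

On the left stands a single molecule, the bridged bicyclic ketone `[O:4]=[C:5]1[C@H:2]2CC[C@@H:3]1[C:8](c1ccccc1F)=[C:9]2C(F)(F)F`. Its carbonyl carbon C5 forms a one-atom bridge between C2 and C3. C2 is also joined to C9, C3 is also joined to C8, and C8 and C9 share a double bond. On the right stand two molecules, carbon monoxide `[C-]#[O+]` and the diene `Fc1ccccc1C1=CCCC=C1C(F)(F)F`, whose carbon ring has six members.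

Breaking C3-C5 and C2-C5 frees C5 from the bicyclic frame, and C5 and O4 make up the carbon monoxide. C5-O4 is a double bond in the ketone and a triple bond in carbon monoxide, which is drawn with a formal plus on O4 and a formal minus on C5. In the diene, no pair of atoms is newly joined; the new features are two double bonds between atoms that were already neighbours. C3-C8 rises to a double bond, and C9-C2 rises to a double bond. C8-C9 drops to a single bond and links the two alkene units of the diene.

C2 and C3 are stereocentres in the ketone, each bearing one hydrogen, and they are the outer carbons of the diene, each still bearing that hydrogen. C8 carries an ortho-fluorophenyl group and C9 a trifluoromethyl group, which places both substituents on the inner carbons of the diene.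

In this class one molecule becomes two; geometries, harmonic frequencies and energies are all computed at B3LYP-D3(BJ)/def2-SVP in the gas phase; a reaction energy here is the product side's energy less the reactant side's, taken between the separate, relaxed molecules of the two sides; free energies are for ideal gases at 298.15 K, each species at 1 atm. In electronic energy the reaction energy is 13.8 kcal/mol, in free energy -1.5 kcal/mol: this step's correction comes to -15.3 kcal/mol. The entropy term alone comes to -12.5 kcal/mol: two molecules move and turn freely where one did, and what was vibration is now free motion; zero-point energy and thermal enthalpy make up the other -2.8 kcal/mol of the correction. Taking every class together, over 8,144 computed steps in which one molecule becomes two, none larger than 24 non-hydrogen atoms, the correction has a median of -15.1 kcal/mol, and four in five lie between -17.1 kcal/mol and -13.3 kcal/mol; for a similar step of a class not counted here: take 15.1 kcal/mol off its electronic reaction energy; margin 2.0 kcal/mol. The margin is too narrow for some kinds of splitting, though, which take off about 18 kcal/mol. In this class by itself 454 steps are counted: a median correction of -14.8 kcal/mol, with four in five from -15.3 kcal/mol to -14.1 kcal/mol; the step told here stands at the lower end of that range. To estimate the reaction energy in free energy of a further step of this class, take 14.8 kcal/mol off its electronic reaction energy and allow 0.7 kcal/mol, that range's farthest reach from its median; such a margin covers the correction alone and says nothing of how accurate either reaction energy is. This step by the coarser rule: -1.3 kcal/mol, against -1.5 kcal/mol from the calculation, a gap of 0.2 kcal/mol, inside that rule's margin of 2.0 kcal/mol. The class's rule, worked likewise: 13.8 kcal/mol less 14.8 kcal/mol gives -1.0 kcal/mol, 0.5 kcal/mol from the computed -1.5 kcal/mol, inside the class's margin of 0.7 kcal/mol; on this step the rule by the count of molecules is the closer of the two. This step's electronic reaction energy is better taken from ωB97M-V/def2-TZVP, which on the same geometries gives +9.3 kcal/mol.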